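`c1cc(-c2ccoc2)[n:7][c:1]([N:4]=[N+:5]=[N-:9])c1>>c1cc(-c2ccoc2)[n:7]2[n:9][n:5][n:4][c:1]2c1`

`C[Si](C)(C)c1ccc[c:1]([N:4]=[N+:5]=[N-:9])[n:7]1>>C[Si](C)(C)c1ccc[c:1]2[n:4][n:5][n:9][n:7]12`

The two reactions shown share their class: either one, taken from left to right as drawn, is an azide-tetrazole ring closure.

Shared by the 3-furyl member and the trimethylsilyl member: the left-hand side is a pyridine ring with ring nitrogen N7, and on its neighbour C1 sits an azide chain, N4, N5, N9, bound to C1 through N4. Formal charges stand on that chain on the left, plus on N5 and minus on N9; the right-hand side has none. The right-hand side is a bicycle: a tetrazole ring of five atoms, C1, N4, N5, N9 and N7, fused to the six-membered ring through C1 and N7. One new bond appears on the right, N7-N9, and it closes that ring. Gone: nothing, since each bond of the left-hand side still joins the same two atoms on the right. C1-N4 gains double-bond character in the drawing. The one thing that differs between the members is the group on the other ring neighbour of N7: a 3-furyl group in the 3-furyl member, a trimethylsilyl group, attached through silicon, in the trimethylsilyl member. On both sides of each reaction, that group stands next to N7, an atom whose bonds change, and two bonds away from C1.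

The four numbers rest on the structures optimised in the gas phase; both reaction energies are defined alike: the difference between the reactant and the product, each at its lowest located minimum, with the left-hand side subtracted; only the medium changes; the reaction energies stay electronic and at B3LYP-D3(BJ)/def2-SVP; a difference of 1.0 kcal/mol or less is too close to call; above that, the lower reaction energy is the more negative or less positive one.

The 3-furyl member's reaction energy in the gas phase amounts to 0.0 kcal/mol, the trimethylsilyl member's to -4.5 kcal/mol; the difference comes to 4.5 kcal/mol, and the lower value belongs to the trimethylsilyl member.

In a conductor-like polarizable continuum model of toluene the reaction energy of the 3-furyl member is -2.3 kcal/mol and that of the trimethylsilyl member -7.2 kcal/mol; the two differ by 4.9 kcal/mol, with the trimethylsilyl member the lower.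

The trimethylsilyl member's reaction energy less the 3-furyl member's equals the energy of an exchange on paper, in which the trimethylsilyl member's reaction runs forwards and the 3-furyl member's backwards.

On going from the gas phase to the conductor-like model of toluene the reaction energy of the 3-furyl member shifts by -2.3 kcal/mol, the one of the trimethylsilyl member by -2.7 kcal/mol: the difference goes from -4.5 kcal/mol to -4.9 kcal/mol, a change of 0.4 kcal/mol.

For this class the count runs over 228 pairs, which draw on 187 reactions: signs aside, the median is 3.1 kcal/mol for a reaction energy's shift and 0.2 kcal/mol for a difference's change, and 0.4 kcal/mol bounds the change in eight pairs out of ten; of 61 pairs with a lower member in the gas phase, that member is still the lower in the conductor-like model of toluene in 51, the other one in none, and the call is too close in 10; the pairs counted for the class include this pair.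

For a pair of the class that was not counted, estimate the difference in the conductor-like model of toluene by the one in the gas phase; eight times out of ten the two lie within 0.4 kcal/mol; of the 61 ranked pairs the ranking survives in 51; for a single reaction energy the median shift is 3.1 kcal/mol: at least twice a difference's 0.2 kcal/mol; the 0.4 kcal/mol reflects how the differences scatter, not how accurate the continuum model is.

Carried over unchanged, this pair's difference would be off by 0.4 kcal/mol, within the 0.4 kcal/mol allowed; the ranking is the same both times: the trimethylsilyl member lies lower in the gas phase and in the conductor-like model of toluene.

How often such an estimate holds was counted on some computed cases of the class; for further cases it may hold less often.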